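`C[C@@:4]12[C@@H](C(F)(F)C(F)(F)F)C[C@@H:5]([CH:9]=[N:3]1)[N:2]=[N:1]2>>C[C:4]1=[N:3][CH:9]=[CH:5]C[C@@H]1C(F)(F)C(F)(F)F.[N:2]#[N:1]`

`C[C@@:4]12CC[C@@H:5]([CH:9]=[N:3]1)[N:2]=[N:1]2>>C[C:4]1=[N:3][CH:9]=[CH:5]CC1.[N:2]#[N:1]`

One class holds both reactions shown: taken from left to right as drawn, either one is a retro-Diels-Alder loss of dinitrogen from the bridged adduct of an azine and an alkene or allene.

The single change between the two reactants lies at one ring carbon, the unlabelled carbon bonded to C4: the pentafluoroethyl member carries a pentafluoroethyl group there, and the hydrogen member carries a hydrogen atom in that position. On the left-hand side of each reaction stands one bridged molecule. Its bridgeheads are C4, which bears a methyl group, and C5, and three bridges of two atoms each join them: N1 and N2, doubly bonded to each other; N3 and C9, also doubly bonded, with N3 on C4 and C9 on C5; and two saturated carbons, the group's carbon on C4 and a methylene on C5. On the right-hand side stand two molecules: dinitrogen, made of N1 and N2, and a six-membered ring of C4, N3, C9, C5 and the two saturated carbons. Two bonds break, C4-N1 and N2-C5, and the right-hand side has no bond between atoms that are unconnected on the left. N1-N2 becomes a triple bond, C4-N3 rises to a double bond, C5-C9 rises to a double bond, and C9-N3 drops to a single bond. On both sides the pentafluoroethyl group sits on the carbon next to C4, an atom whose bonds change, and the group's carbon and the methylene separate it from C5.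

Lower means further towards the negative; at 1.0 kcal/mol or less apart, two reaction energies are too close to call; the same structures, optimised at B3LYP-D3(BJ)/def2-SVP, are used for both kinds of energy, and the harmonic frequencies come from that level; only the kind of energy changes; level and medium stay B3LYP-D3(BJ)/def2-SVP and the gas phase; a reaction energy is, for both members, the difference between the separate, relaxed molecules of the two sides, left-hand side subtracted from right-hand side; in the free energies the temperature is 298.15 K and each molecule is an ideal gas at 1 atm; two product molecules have more free motion than the one reactant had, and only the free energy counts that gain of entropy.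

The pentafluoroethyl member has a reaction energy of -32.9 kcal/mol in electronic energy, the hydrogen member one of -31.6 kcal/mol; the pentafluoroethyl member's reaction energy is the lower of the two, by 1.3 kcal/mol.

In free energy the pentafluoroethyl member shows a reaction energy of -48.9 kcal/mol, the hydrogen member one of -46.9 kcal/mol; the pentafluoroethyl member's reaction energy is the lower of the two, by 2.0 kcal/mol.

The difference, the hydrogen member's reaction energy less the pentafluoroethyl member's, is itself a reaction energy: that of a formal exchange, the hydrogen member's reaction run forwards and the pentafluoroethyl member's run backwards.

As the kind of energy changes, the pentafluoroethyl member's reaction energy shifts by -16.0 kcal/mol, the hydrogen member's by -15.3 kcal/mol; the difference between the two changes by 0.7 kcal/mol, from +1.3 kcal/mol to +2.0 kcal/mol.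

In this class, where 416 pairs of 385 reactions are counted, by size, reaction energies shift by 15.3 kcal/mol in the median and differences change by 0.2 kcal/mol; eight in ten differences change by no more than 0.4 kcal/mol; ranking is possible in electronic energy for 191 pairs: in free energy the ranking comes out the same in 174, opposite in none, too close to call in 17; this pair was itself counted for the class.

Looking ahead to the next pair of this class, the difference in electronic energy serves as the estimate in free energy, to within 0.4 kcal/mol eight times out of ten; the lower member stays the lower in 174 of 191 pairs that can be ranked; one reaction energy alone shifts by 15.3 kcal/mol in the median, at least double the 0.2 kcal/mol of a difference; the counts compare one setting with the other and give no verdict on the harmonic treatment.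

This pair: a change of 0.7 kcal/mol in the difference, outside the 0.4 kcal/mol that covers eight pairs in ten; the pentafluoroethyl member stays the lower member, in electronic energy and in free energy.

How often such an estimate holds was counted on some computed cases of the class; for further cases it may hold less often.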